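The bonds to be made in `CS(=O)(=O)n1[cH:6][cH:9][cH:5][cH:4]1.c1coc([CH:1]=[O:3])n1>>CS(=O)(=O)N1[C@@H:6]2[CH:9]=[CH:5][C@H:4]1[O:3][C@@H:1]2c1ncco1` are C6-C1 and C4-O3, and the drawing shows no connection between atoms being broken. One partner, `CS(=O)(=O)n1[cH:6][cH:9][cH:5][cH:4]1`, is a five-membered ring of one nitrogen and the four carbons C6, C9, C5 and C4, with a methylsulfonyl group on the nitrogen. C6 and C4 are the two carbons bonded to that nitrogen, and C9 and C5 are bonded to each other between them. The other partner, `c1coc([CH:1]=[O:3])n1`, carries an aldehyde group, C1 double-bonded to O3, on the oxazole carbon that stands between the ring nitrogen and the ring oxygen. C6 takes up the aldehyde carbon and C4 takes up the aldehyde oxygen. The drawn bonds then shift: C1-O3 drops to a single bond, C6-C9 drops to a single bond, C5-C4 drops to a single bond, and C9-C5 rises to a double bond. The product contains a new six-membered ring that runs through C6, C9, C5, C4, O3 and C1, and the nitrogen, still bonded to C6 and C4, bridges it. The oxazole ring and the methylsulfonyl group stay as drawn on both sides, while C6, C4 and C1 become stereocentres.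

All of this is common to the two paths, and the fork lies in the name. The exo path ends in `CS(=O)(=O)N1[C@@H:6]2[CH:9]=[CH:5][C@H:4]1[O:3][C@@H:1]2c1ncco1`, the endo path in `CS(=O)(=O)N1[C@@H:4]2[CH:5]=[CH:9][C@H:6]1[C@@H:1](c1ncco1)[O:3]2`. These two products join the same atoms by the same new bonds and differ in configuration. On both paths the reacting atoms form a ring of six atoms at the transition state. Several questions are open. How far have C6-C1 and C4-O3 come at each transition state? Where on each path does the saddle point stand? How high is each barrier, and how far apart are the two?

Following each path to its saddle point calls for a measure of bond change: by bond order is meant the Wiberg bond order in the IAO basis, at B3LYP-D3(BJ)/def2-SVP. Set side by side, the two paths are about the same in the C6-C1 distance, the C4-O3 distance, the mean share of their change in bond order that the two forming bonds have made and the synchronicity, all at the transition state. Within each path the two forming bonds can be compared with each other. Which of them has come further on the exo path? At the exo transition state, C6-C1 is further along than C4-O3. And on the endo path? At the endo transition state, C4-O3 is less advanced than C6-C1. Where do these saddle points stand between the separated partners and the products? The transition state is late in both paths.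

Both barriers start from the same pair of molecules, `CS(=O)(=O)n1cccc1` and `O=Cc1ncco1`, and the heights of the two saddle points can now be put to them. Unless something else is named, barriers are counted from the separated molecules and given in electronic energy, in the gas phase, at ωB97M-V/def2-TZVP//B3LYP-D3(BJ)/def2-SVP. In the calculation, going from the endo path to the exo path raises the barrier in electronic energy above the separated molecules at ωB97M-V/def2-TZVP//B3LYP-D3(BJ)/def2-SVP in the gas phase by 2.3 kcal/mol, from 23.9 kcal/mol to 26.2 kcal/mol. The endo path is favoured over the exo path, of the paths computed.

The products have their own energies against the two partners. Computed for the two sides of each path, the reaction energy in electronic energy between the separate, relaxed molecules of the two sides at ωB97M-V/def2-TZVP//B3LYP-D3(BJ)/def2-SVP in the gas phase on the endo path, 6.6 kcal/mol, and that on the exo path, 7.0 kcal/mol, are about the same. And the barriers with the method used for the geometries? As computed, the barrier in electronic energy above the separated molecules at B3LYP-D3(BJ)/def2-SVP in the gas phase on the endo path, 23.7 kcal/mol, and that on the exo path, 24.1 kcal/mol, are about the same.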